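I start with the drawing: `CO/[CH:4]=[CH:3]/[CH:1]=[CH:9]/COC[CH:5]=[CH2:6]>>CO[C@@H:4]1[CH2:6][C@H:5]2COC[C@@H:9]2[CH:1]=[CH:3]1`. C4 carries a methoxy group. C9 sits at the other end of the four-carbon chain C4, C3, C1, C9, and that chain holds two alternating double bonds. C9 also carries a methylene, which leads through oxygen and a second methylene to C5. C5 is the inner carbon of a terminal vinyl group, and C6 is its methylene end. So a tether of three atoms links C9 and C5.

The step drawn here, read from left to right, is an intramolecular Diels-Alder reaction.

I read off the changes. Two bonds form: C9-C5 and C4-C6. C1-C3 rises to a double bond. C9-C1, C3-C4 and C5-C6 each drop to a single bond. The product holds a six-membered carbon ring fused to a five-membered ring that contains the oxygen. The methoxy group stays on C4.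

Now the structures behind the numbers. The saddle point and the minima on both sides were optimised at B3LYP-D3(BJ)/def2-SVP. At the saddle point the ring fusion is trans. Every other level here is a single point on those geometries.

Three things are open. How high is the barrier? What does the reaction energy come to? How far does each number differ from level to level?

What follows is electronic energy at B3LYP-D3(BJ)/def2-SVP in the gas phase, with each barrier counted from the reactant at its lowest located minimum, wherever nothing else is named. The calculation gives a barrier that comes to 23.8 kcal/mol above the reactant at its lowest located minimum, in electronic energy at B3LYP-D3(BJ)/def2-SVP in the gas phase. For the whole step I note a reaction energy that comes to -26.9 kcal/mol between the reactant and the product, each at its lowest located minimum, in electronic energy at B3LYP-D3(BJ)/def2-SVP in the gas phase.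

I fix my order: B3LYP/def2-SVP, then B3LYP-D3(BJ)/def2-TZVP, then ωB97X-D/def2-SVP, ωB97X-D/def2-TZVP and ωB97X-D/6-311+G(d,p). I take each in turn.

The step now carries a barrier that comes to 30.4 kcal/mol above the reactant at its lowest located minimum, in electronic energy at B3LYP/def2-SVP//B3LYP-D3(BJ)/def2-SVP in the gas phase. With B3LYP-D3(BJ)/def2-SVP as the reference, B3LYP/def2-SVP//B3LYP-D3(BJ)/def2-SVP gives a barrier, counted from the reactant at its lowest located minimum, that is 6.6 kcal/mol higher, in electronic energy in the gas phase. Its end point stands at a reaction energy that comes to -21.8 kcal/mol between the reactant and the product, each at its lowest located minimum, in electronic energy at B3LYP/def2-SVP//B3LYP-D3(BJ)/def2-SVP in the gas phase.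

On to the next basis set. Here I write down a barrier that comes to 25.9 kcal/mol above the reactant at its lowest located minimum, in electronic energy at B3LYP-D3(BJ)/def2-TZVP//B3LYP-D3(BJ)/def2-SVP in the gas phase. With B3LYP-D3(BJ)/def2-SVP as the reference, B3LYP-D3(BJ)/def2-TZVP//B3LYP-D3(BJ)/def2-SVP gives a barrier, counted from the reactant at its lowest located minimum, that is 2.1 kcal/mol higher, in electronic energy in the gas phase. For the whole step I have a reaction energy that comes to -22.3 kcal/mol between the reactant and the product, each at its lowest located minimum, in electronic energy at B3LYP-D3(BJ)/def2-TZVP//B3LYP-D3(BJ)/def2-SVP in the gas phase.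

Now the other functional, starting with the basis set of the geometry's level. The step has a barrier that comes to 26.6 kcal/mol above the reactant at its lowest located minimum, in electronic energy at ωB97X-D/def2-SVP//B3LYP-D3(BJ)/def2-SVP in the gas phase. With B3LYP-D3(BJ)/def2-SVP as the reference, ωB97X-D/def2-SVP//B3LYP-D3(BJ)/def2-SVP gives a barrier, counted from the reactant at its lowest located minimum, that is 2.8 kcal/mol higher, in electronic energy in the gas phase. Its end point stands at a reaction energy that comes to -35.0 kcal/mol between the reactant and the product, each at its lowest located minimum, in electronic energy at ωB97X-D/def2-SVP//B3LYP-D3(BJ)/def2-SVP in the gas phase.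

I change the basis set once. The entry is a barrier that comes to 28.9 kcal/mol above the reactant at its lowest located minimum, in electronic energy at ωB97X-D/def2-TZVP//B3LYP-D3(BJ)/def2-SVP in the gas phase. With B3LYP-D3(BJ)/def2-SVP as the reference, ωB97X-D/def2-TZVP//B3LYP-D3(BJ)/def2-SVP gives a barrier, counted from the reactant at its lowest located minimum, that is 5.1 kcal/mol higher, in electronic energy in the gas phase. The step as a whole carries a reaction energy that comes to -30.4 kcal/mol between the reactant and the product, each at its lowest located minimum, in electronic energy at ωB97X-D/def2-TZVP//B3LYP-D3(BJ)/def2-SVP in the gas phase.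

One level remains. Its entry is a barrier that comes to 28.0 kcal/mol above the reactant at its lowest located minimum, in electronic energy at ωB97X-D/6-311+G(d,p)//B3LYP-D3(BJ)/def2-SVP in the gas phase. For the whole step I note a reaction energy that comes to -31.9 kcal/mol between the reactant and the product, each at its lowest located minimum, in electronic energy at ωB97X-D/6-311+G(d,p)//B3LYP-D3(BJ)/def2-SVP in the gas phase. With B3LYP-D3(BJ)/def2-SVP as the reference, ωB97X-D/6-311+G(d,p)//B3LYP-D3(BJ)/def2-SVP gives a barrier, counted from the reactant at its lowest located minimum, that is 4.2 kcal/mol higher, in electronic energy in the gas phase.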